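The question is this: in `C=[C:8]([CH:9]=[C:4](C)C)[N:1](C)N>>C=[C:8]1[CH-:9][C:4](C)(C)[N@@+:1]1(C)N`, where N1-C4 forms and C4-C9 drops to a single bond, how far apart do the barriers of two kinds of calculation lie, does this step go with its class, and what is to be allowed for on a next step of the class? A carbon-nitrogen bond forms and a carbon-carbon double bond becomes a single bond: this step and the other members of its class, steps that start from one molecule, taken from a public data set and computed anew, share this pattern of bonds. Of a structure only the changing bonds, and which of them have an atom in common, decide on membership; 10 non-hydrogen atoms is the largest member's size. The reactant is a single open-chain molecule, a diene. One of its double bonds runs from C8 to a terminal methylene group, the other from C9 to C4, and a single bond joins C8 to C9. C8 carries N1 as its third neighbour. C9 bears one hydrogen. C4 bears two methyl groups. N1 is a neutral nitrogen with three neighbours: C8, a methyl group and an amino group. The new N1-C4 bond closes a four-membered ring of N1, C8, C9 and C4. N1 now has four neighbours and a formal positive charge, and it is drawn as a stereocentre. C9 bears a formal negative charge. C4 is now a saturated ring carbon. Both formal charges lie on ring atoms, and the product is neutral as a whole. Barriers from the minimum at the reactant end of the path, in electronic energy, in the gas phase, on geometries optimised at B3LYP-D3(BJ)/def2-SVP. The barrier of this step: 60.1 kcal/mol at M06-2X/def2-TZVP; 58.9 kcal/mol at ωB97M-V/def2-TZVP; the move, -1.2 kcal/mol. Eight of ten of the 96 steps of its class computed alike show a move between -2.0 kcal/mol and 0.0 kcal/mol, with a median of -1.2 kcal/mol: this step lies inside that span. For a next step of this class computed alike: add the class's median to the barrier at M06-2X/def2-TZVP and allow for 1.2 kcal/mol: in eight of ten or more of these steps the sum lay that near the barrier at ωB97M-V/def2-TZVP. Two distances for this step: 1.2 kcal/mol between its barriers at M06-2X/def2-TZVP and at ωB97M-V/def2-TZVP as they stand, 0.0 kcal/mol once the median is added (58.9 kcal/mol): the latter is within the allowance. This step is one of the 96 steps counted.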